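Which carbon of `CC(C)(c1c(F)c(F)c(F)c(F)c1F)[C:9]#[CH:5]` takes the sulfur of `C[S:3][OH:7]`?

A sceptic starts with what the drawing can settle. The two ends of the triple bond differ: C5 carries one hydrogen, while C9 is joined to a quaternary carbon bearing two methyl groups and the pentafluorophenyl ring. One way of adding the partner is drawn `CC(C)(c1c(F)c(F)c(F)c(F)c1F)[C:9]#[CH:5].C[S:3][OH:7]>>CC(C)(c1c(F)c(F)c(F)c(F)c1F)[C:9](=[CH2:5])[S@@:3](C)=[O:7]`. Here C9-S3 forms, C5-H7 forms and O7-H7 breaks. The rival way is drawn `CC(C)(c1c(F)c(F)c(F)c(F)c1F)[C:9]#[CH:5].C[S:3][OH:7]>>CC(C)(c1c(F)c(F)c(F)c(F)c1F)/[CH:9]=[CH:5]/[S@:3](C)=[O:7]`. Here C5-S3 forms, C9-H7 forms and O7-H7 breaks. Each path forms two bonds and breaks one, and each product has a double bond between C5 and C9. In each product O7 stays on S3, drawn with a double bond. The drawing ends there. It shows which atoms meet, and it gives no height for either route.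

So the open questions are these. Does the sulfur at more substituted carbon path, with S3 on C9, or the sulfur at less substituted carbon path, with S3 on C5, have the lower barrier? And what differs between the two saddle points?

A definition is needed for any answer. The bond orders are of Wiberg's kind, in the IAO basis and the charges are IAO charges, at B3LYP-D3(BJ)/def2-SVP.

How far have the new bonds come with S3 heading for C9? C9-S3 stands at 46% of its change in bond order at the transition state of the sulfur at more substituted carbon path, and C5-H7 stands at 38% of its change in bond order. Does the hydrogen leave oxygen at the pace at which it reaches carbon? O7-H7 and C5-H7 are about equally far along at the transition state of the sulfur at more substituted carbon path.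

The same two questions now go to the rival, with S3 heading for C5. C5-S3 stands at 47% of its change in bond order at the transition state of the sulfur at less substituted carbon path, and C9-H7 stands at 36% of its change in bond order. On its hydrogen, O7-H7 and C9-H7 are about equally far along at the transition state of the sulfur at less substituted carbon path.

Where on each route does the saddle point stand? The transition state is central in both paths.

Only heights can answer the main question, and a height needs a convention: here the level is ωB97M-V/def2-TZVP//B3LYP-D3(BJ)/def2-SVP in the gas phase, energies are told in electronic energy and a barrier is measured from the separated molecules, save where something else is named. How high, then, does each barrier stand? Going from the sulfur at less substituted carbon path to the sulfur at more substituted carbon path lowers the barrier in electronic energy above the separated molecules at ωB97M-V/def2-TZVP//B3LYP-D3(BJ)/def2-SVP in the gas phase by 2.9 kcal/mol, from 13.1 kcal/mol to 10.2 kcal/mol. With both numbers in hand, the sulfur at more substituted carbon path is favoured over the sulfur at less substituted carbon path, of the paths computed.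

A bare gap names no source. What has to be known next is what differs between the two transition states. Start with the hydrogen on its way from oxygen. The two paths are about the same in the share of its change in bond order that O7-H7 has made, the charge on O7 and the charge on H7, all at the transition state.

Where does the charge sit on the two carbons and on sulfur? With S3 on C9, the optimised structure carries a charge of -0.36 e on C5 at the transition state of the sulfur at more substituted carbon path, a charge of -0.03 e on C9 and a charge of 0.62 e on S3. With S3 on C5, the calculation has a charge of -0.18 e on C9 at the transition state of the sulfur at less substituted carbon path, a charge of -0.22 e on C5 and a charge of 0.64 e on S3.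

What of the product side: how do the two reaction energies compare? The reaction energy in electronic energy between the separate, relaxed molecules of the two sides at ωB97M-V/def2-TZVP//B3LYP-D3(BJ)/def2-SVP in the gas phase on the sulfur at more substituted carbon path, -30.6 kcal/mol, is higher than that on the sulfur at less substituted carbon path, -32.2 kcal/mol.

And how do the two barriers compare at the level used for the geometries? The barrier in electronic energy above the separated molecules at B3LYP-D3(BJ)/def2-SVP in the gas phase on the sulfur at more substituted carbon path, 3.6 kcal/mol, is lower than that on the sulfur at less substituted carbon path, 6.5 kcal/mol.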